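The question is how high the barrier of the step `[N-:1]=[N+:9]=[N-:4].C[CH:2](C)[N+:5](C)(C)C>>C[CH:2](C)[N:1]=[N+:9]=[N-:4].C[N:5](C)C` stands and how its transition state looks. The forecaster could see the structures, the bonds that change, the level and the medium, and it could see no number of the calculation.

The step drawn here, read from left to right, is a bimolecular nucleophilic substitution at an onium salt by an anion. Partner A is `[N-:1]=[N+:9]=[N-:4]`, which bears N1, N4 and N9, and partner B is `C[CH:2](C)[N+:5](C)(C)C`, which bears C2 and N5. In the drawing, the terminal nitrogen N1 is joined to the central N9, and N9 is joined to the other terminal nitrogen N4. C2 carries two methyl groups and one hydrogen, and N5 carries three methyl groups besides C2. Partner A bears a negative charge overall, partner B bears a positive one, and both products are neutral. N1 forms a new bond to C2, the C2-N5 bond breaks, and N5 leaves as a neutral amine.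

The forecaster reasoned that an anion and a cation would already be bound by electrostatics in the complex at the reactant end. It expected the transition state to give up part of that attraction. It also expected the two methyl groups on C2 to obstruct the approach of N1 and to push the barrier up. The forecaster thought that the cationic nitrogen would be a reasonable leaving group, because its bond to carbon should be weakened and the departing amine should be neutral. It expected a barrier that weighed these effects against each other, counted from the complex. For the geometry, the forecaster started from a normal single bond between carbon and nitrogen. It expected a readily departing leaving group to stretch C2-N5 at the transition state, and it expected N1-C2 to stand at a similar distance. The forecaster mistook azide, in fact a good nucleophile, for a weakly nucleophilic anion, and so judged that a good leaving group and this anion would balance, and that the transition state would be central.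

The calculation starts with the frontier orbitals of the separate partners. It places the HOMO of partner A at -5.6 eV at B3LYP-D3(BJ)/ma-def2-SVP (with p functions on hydrogen) and the LUMO of partner B at 0.0 eV at B3LYP-D3(BJ)/ma-def2-SVP (with p functions on hydrogen). The gap from the HOMO of partner A to the LUMO of partner B at B3LYP-D3(BJ)/ma-def2-SVP (with p functions on hydrogen), 5.6 eV, is smaller than the gap from the HOMO of partner B to the LUMO of partner A at B3LYP-D3(BJ)/ma-def2-SVP (with p functions on hydrogen), 11.2 eV.

Now the geometry of the step. The calculation locates the saddle point with a single imaginary frequency of 431i cm-1. The bond that breaks begins with C2-N5 measuring 1.55 Å at the reactant end of the path. The optimised saddle point has C2-N5 measuring 2.31 Å at the transition state. The forecast of 2.12 Å for C2-N5 came out 0.19 Å too short. The bond that forms ends with N1-C2 measuring 1.50 Å at the product end of the path. At the saddle point the structure shows N1-C2 measuring 2.20 Å at the transition state. The forecast of 2.15 Å for N1-C2 came out 0.05 Å too short, which counts as a hit. C2-N5 at the transition state, 2.31 Å, is longer than N1-C2, 2.20 Å. The attacking and leaving nitrogens enclose an angle N1-C2-N5 of 155° at the transition state at the central carbon.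

How far have the bonds come at that point? For this question, by bond order is meant the Wiberg bond order in the IAO basis, by charge the IAO charge, at B3LYP-D3(BJ)/ma-def2-SVP (with p functions on hydrogen). The saddle point carries an N1-C2 bond order of 0.28 at the transition state and a C2-N5 bond order of 0.29. Inside partner A, the same structure carries an N1-N9 bond order of 1.82 and an N9-N4 bond order of 2.03. N1-C2 has covered 30% of the way to its product bond order, and C2-N5 has covered 67% of the way to its product bond order. The two forming and breaking bonds have made 49% of their change in bond order on average. The blind forecast that the transition state would be central holds: the transition state is central. Along the path N1-C2 lags behind C2-N5, and along the path the bonds change in one stage. Charge has moved between the partners as well: partner A has given up 0.28 e of charge at the transition state, and partner B has taken up 0.28 e of charge at the transition state.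

The energy comes last. Unless something else is named, barriers are counted from the complex of the two partners and given in electronic energy, in a conductor-like polarizable continuum model of acetonitrile, at ωB97M-V/def2-TZVP//B3LYP-D3(BJ)/ma-def2-SVP (with p functions on hydrogen); the geometries were optimised in that medium too. The step as a whole carries a 3.3 kcal/mol reaction energy at ωB97M-V/def2-TZVP//B3LYP-D3(BJ)/ma-def2-SVP (with p functions on hydrogen) in a conductor-like polarizable continuum model of acetonitrile, in electronic energy, between the minima at the two ends of the path. The medium has its own share in the climb: going from the gas phase to a conductor-like polarizable continuum model of acetonitrile at B3LYP-D3(BJ)/ma-def2-SVP (with p functions on hydrogen), both on the geometries optimised in a conductor-like polarizable continuum model of acetonitrile, in electronic energy, raises the barrier, counted from the complex of the two partners, by 21.0 kcal/mol. For the climb itself, one set of structures, the saddle point and the minima on both sides as optimised at B3LYP-D3(BJ)/ma-def2-SVP (with p functions on hydrogen), gives a barrier in electronic energy above the complex of the two partners in a conductor-like polarizable continuum model of acetonitrile of 31.3 kcal/mol at B3LYP-D3(BJ)/ma-def2-SVP (with p functions on hydrogen), 37.0 kcal/mol at M06-2X/def2-TZVP, 33.4 kcal/mol at PBE0-D3(BJ)/def2-TZVP, 36.8 kcal/mol at ωB97X-D/def2-TZVP and 35.6 kcal/mol at ωB97M-V/def2-TZVP. The blind forecast of 23.0 kcal/mol for the barrier in electronic energy above the complex of the two partners at ωB97M-V/def2-TZVP//B3LYP-D3(BJ)/ma-def2-SVP (with p functions on hydrogen) in a conductor-like polarizable continuum model of acetonitrile came out 12.6 kcal/mol too low.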